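`C=C/[CH:9]=[CH:1]\[CH:3]=[CH:7]/[CH2:4]C1CCC1>>C=C[CH2:9]/[CH:1]=[CH:3]\[CH:7]=[CH:4]\C1CCC1`

`C=C/[CH:9]=[CH:1]\[CH:3]=[CH:7]/[CH2:4]c1ccc(Cl)cc1>>C=C[CH2:9]/[CH:1]=[CH:3]\[CH:7]=[CH:4]\c1ccc(Cl)cc1`

As drawn, from left to right, either reaction is a [1,5]-sigmatropic hydrogen shift.

What stays the same in both: the carbon chain running from a vinyl end through C9, C1, C3 and C7 to C4. Each reactant is an open-chain triene. The vinyl group sits on C9, C1-C9 and C7-C3 are double bonds, and C4 is a saturated carbon carrying two hydrogens, one of them H4. The bond changes are shared by the cyclobutyl member and the 4-chlorophenyl member: H4-C9 forms and H4-C4 breaks, taking H4 from C4 to C9. In the same step, C4-C7 rises to a double bond, C3-C1 rises to a double bond, C7-C3 drops to a single bond and C1-C9 drops to a single bond.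

The one change between the members is the group on C4, directly on an atom that loses its bond to H4. In the cyclobutyl member, that group is joined through one ring carbon. Its ring has four carbons. In the 4-chlorophenyl member, a benzene ring is joined to C4, with chlorine on the ring carbon opposite the attachment. Each product is again an open-chain triene: C9 is saturated and carries the former H4 and the vinyl group, C3-C1 and C4-C7 are double bonds, and C4 keeps one hydrogen and its group.

One set of geometries, from B3LYP-D3(BJ)/def2-SVP, serves both levels; gaps of 1.0 kcal/mol or less are left uncalled; electronic energy and the gas phase apply to every barrier here; a barrier means, for both members, the height above the reactant at its lowest located minimum.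

At B3LYP-D3(BJ)/def2-SVP, the cyclobutyl member has a barrier of 39.7 kcal/mol and the 4-chlorophenyl member one of 35.9 kcal/mol, a gap of 3.8 kcal/mol with the 4-chlorophenyl member as the lower.

For the cyclobutyl member the barrier at B3LYP-D3(BJ)/def2-TZVP is 41.0 kcal/mol, for the 4-chlorophenyl member it is 37.4 kcal/mol; the gap is 3.6 kcal/mol, and the lower barrier is the 4-chlorophenyl member's.

The change from B3LYP-D3(BJ)/def2-SVP to B3LYP-D3(BJ)/def2-TZVP moves the cyclobutyl member's barrier by +1.3 kcal/mol and the 4-chlorophenyl member's by +1.5 kcal/mol; the gap between the two, counted as the 4-chlorophenyl member's barrier less the cyclobutyl member's, changes from -3.8 kcal/mol to -3.6 kcal/mol, by 0.2 kcal/mol.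

Taking the counted pairs of the class together, 243 pairs of 139 reactions, the same change of level moves a barrier by 1.5 kcal/mol in the median and a pair's gap by 0.2 kcal/mol, sizes without sign; eight of ten gaps move by 0.4 kcal/mol or less; 113 of the pairs have a gap that is called at B3LYP-D3(BJ)/def2-SVP: at B3LYP-D3(BJ)/def2-TZVP the order is kept in 102 of these, turned round in none and too close to call in 11; this pair is one of those counted.

For a further pair of this class, the gap at B3LYP-D3(BJ)/def2-SVP stands for the gap at B3LYP-D3(BJ)/def2-TZVP, give or take 0.4 kcal/mol in eight cases of ten; a barrier by itself moves by 1.5 kcal/mol in the median, at least twice as far as a gap (0.2 kcal/mol); these numbers leave aside how near either level comes to the truth.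

This pair's gap moves by 0.2 kcal/mol, within the allowance of 0.4 kcal/mol; the order of the two holds, with the 4-chlorophenyl member the lower at B3LYP-D3(BJ)/def2-SVP as at B3LYP-D3(BJ)/def2-TZVP.

How often such an estimate holds was counted on some computed cases of the class; for further cases it may hold less often.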